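At the reactant end of the path, before any bond has started to change, two molecules are present: a six-membered unsaturated lactone and a fluorinated alkene. The full step, with its reacting atoms labelled, is `COC(=O)[c:8]1c(=O)o[cH:1][cH:2][cH:7]1.FC(F)(F)[CH:9]=[CH2:6]>>COC(=O)[C@:8]12C(=O)O[C@H:1]([CH:2]=[CH:7]1)[C@@H:9](C(F)(F)F)[CH2:6]2`.

As drawn, from left to right, this step is a Diels-Alder reaction of a 2-pyrone with an alkene.

The lactone is `COC(=O)[c:8]1c(=O)o[cH:1][cH:2][cH:7]1`. Its ring runs from C8 through the carbonyl carbon and the ring oxygen to C1, and on through C2 and C7 back to C8. The four carbons C8, C7, C2 and C1 make up the diene unit, with double bonds drawn between C8 and C7 and between C2 and C1, and a single bond drawn between C7 and C2. C8 and C1 are its two termini. C8 bears the methyl ester group and is bonded in the ring to the lactone carbonyl carbon, so this terminus carries no hydrogen and has two carbonyl groups attached. C1, the other terminus, bears one hydrogen and is bonded to the ring oxygen. The inner atoms C7 and C2 each bear one hydrogen.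

The alkene is `FC(F)(F)[CH:9]=[CH2:6]`. C9 bears one hydrogen and the trifluoromethyl group; C6 is a methylene end with no other substituent.

Two bonds form. C8-C6 joins the ester-bearing terminus to the methylene end, and C1-C9 joins the oxygen-bearing terminus to the carbon with the trifluoromethyl group. No atom is lost: the product holds every atom of the two reactants. In the drawn structures, C8-C7 drops to a single bond, C2-C1 drops to a single bond, and C7-C2 rises to a double bond. The alkene bond C6-C9 also drops to a single bond.

The product is `COC(=O)[C@:8]12C(=O)O[C@H:1]([CH:2]=[CH:7]1)[C@@H:9](C(F)(F)F)[CH2:6]2`. C8 now has four carbon neighbours: the ester carbon, the lactone carbonyl carbon, C7 and C6. C1 carries the ring oxygen, C2, C9 and its hydrogen. Three two-atom bridges link C8 and C1: the carbonyl carbon with the ring oxygen, C7 with C2, and C6 with C9, so the product is a bridged bicycle. The trifluoromethyl group stands on C9, next to C1, and the methylene carbon C6 stands next to C8, which keeps the ester group. A configuration is drawn at C8, C1 and C9.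

At B3LYP-D3(BJ)/def2-SVP in the gas phase: electronic energies, counted from the complex of the two partners; a bond's progress is the share made of its change in Wiberg bond order between the path's two ends. The barrier comes to 24.2 kcal/mol, the reaction energy to -18.7 kcal/mol. The saddle point in numbers: C8-C6 2.23 Å (bond order 0.37) and C1-C9 2.19 Å (bond order 0.38). 39%: so far, on the mean, the two forming bonds have come at the saddle point; over 181 steps of the class, computed alike, the median is 40%, and the middle eight tenths run from 37% to 43%: this step lies inside that span. Of these steps the half with a reaction energy of -14.4 kcal/mol or under has its saddle points at a median of 40%, the other half at 41%: within a point of each other: in this class the two halves do not part; this step is of the more downhill half. Three classes computed alike, in the order of their median reaction energies, each with that median and with the median of how far the bonds have come at its saddle points: 127 steps of the kind a 1,2-shift of hydrogen in a singlet carbene: -55.2 kcal/mol, 48%; this step's own class, 181 steps: -14.4 kcal/mol, 40%; 227 steps of the kind a loss of carbon monoxide from a pyrrole-2,3-dione to an imidoylketene: +38.0 kcal/mol, 74%. Eight of ten or more of the steps of this step's class keep within 3 points of its median; allow for as much on a next step of the class. B3LYP-D3(BJ)/def2-SVP puts this step's reaction energy too high: on the same geometries ωB97M-V/def2-TZVP gives -25.8 kcal/mol. At ωB97M-V/def2-TZVP the median reaction energy for this step's class would be about -21 kcal/mol in place of -14.4 kcal/mol. At ωB97M-V/def2-TZVP the median reaction energy for the loss of carbon monoxide from a pyrrole-2,3-dione to an imidoylketene would be about +29 kcal/mol in place of +38.0 kcal/mol.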